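In `[CH2:3]=[CH:2][C:6](=[CH2:4])C1CC1` the four-carbon chain C3, C2, C6, C4 carries a cyclopropyl ring on the inner atom C6, while C3 and C4 are methylene ends. In `[CH2:5]=[C:9](Cl)C=O` the methylene carbon C5 is doubly bonded to C9, and C9 bears both the chlorine and the formyl group. Two bonds form, C3-C9 and C4-C5, and the product `O=C[C@@:9]1(Cl)[CH2:3][CH:2]=[C:6](C2CC2)[CH2:4][CH2:5]1` is a six-membered ring. In the same step C2-C6 rises to a double bond, whereas C3-C2, C6-C4 and C9-C5 each drop to a single bond. The reacting atoms form a ring of six atoms at the transition state, which is endo and has the formyl group s-cis to the reacting C9-C5 double bond.

The forecaster reasoned that the cyclopropyl group would feed electron density toward C3 (probably a mistake, as a donor on C6 feeds mainly C4) and that the formyl group would deplete the other partner, so that polarity should help the step. It expected the chain's need to fold into a reactive form, and the building of a quaternary centre at C9, to add to the climb. For the reaction energy the forecaster reasoned that trading two pi bonds for two sigma bonds should release much energy, and it thought that the quaternary chlorinated centre and the lost conjugation of the enal would take some of this back.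

A convention comes before any value: barriers are counted from the separated molecules; unless something else is named they are given in electronic energy, in the gas phase, at ωB97M-V/def2-TZVP//B3LYP-D3(BJ)/def2-SVP. The saddle point then stands as a 12.4 kcal/mol barrier in electronic energy above the separated molecules at ωB97M-V/def2-TZVP//B3LYP-D3(BJ)/def2-SVP in the gas phase. On this height, the blind forecast of 18.0 kcal/mol for the barrier in electronic energy above the separated molecules at ωB97M-V/def2-TZVP//B3LYP-D3(BJ)/def2-SVP in the gas phase was 5.6 kcal/mol too high. The whole step has a reaction energy in electronic energy between the separate, relaxed molecules of the two sides at ωB97M-V/def2-TZVP//B3LYP-D3(BJ)/def2-SVP in the gas phase that comes to -49.7 kcal/mol. The blind forecast of -32.0 kcal/mol for the reaction energy in electronic energy between the separate, relaxed molecules of the two sides at ωB97M-V/def2-TZVP//B3LYP-D3(BJ)/def2-SVP in the gas phase was 17.7 kcal/mol too high.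

The same saddle point can be quoted in other kinds of energy. Zero-point energy is the vibrational energy that a molecule keeps even in its lowest vibrational state. Including it leads to a 14.2 kcal/mol barrier in electronic energy with zero-point energy above the separated molecules at ωB97M-V/def2-TZVP//B3LYP-D3(BJ)/def2-SVP in the gas phase. The next kind is a 13.6 kcal/mol barrier in enthalpy above the separated molecules at ωB97M-V/def2-TZVP//B3LYP-D3(BJ)/def2-SVP in the gas phase. The thermal treatment carried through gives a 27.6 kcal/mol barrier in free energy (harmonic, 1 atm) above the separated molecules at ωB97M-V/def2-TZVP//B3LYP-D3(BJ)/def2-SVP in the gas phase. With the low modes handled differently the calculation has a 28.1 kcal/mol barrier in free energy (low modes after Grimme, 1 atm) above the separated molecules at ωB97M-V/def2-TZVP//B3LYP-D3(BJ)/def2-SVP in the gas phase. A change of standard state yields a 26.2 kcal/mol barrier in free energy (low modes after Grimme, 1 M) above the separated molecules at ωB97M-V/def2-TZVP//B3LYP-D3(BJ)/def2-SVP in the gas phase.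

The starting point of the count can also be moved. For the second starting point the computed value is a 15.2 kcal/mol barrier in electronic energy above the complex of the two partners at ωB97M-V/def2-TZVP//B3LYP-D3(BJ)/def2-SVP in the gas phase. As a free energy from that zero, the calculation finds a 19.0 kcal/mol barrier in free energy (harmonic, 1 atm) above the complex of the two partners at ωB97M-V/def2-TZVP//B3LYP-D3(BJ)/def2-SVP in the gas phase.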